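The bonds that have to be made and broken, by their atom labels, come straight off the drawing: `COC(=O)[N-:1]/[N+:6](C)=[N:4]/C.C[Se][CH:2]=[CH2:3]>>COC(=O)[N:1]1[N:6](C)[N:4](C)[C@@H:2]([Se]C)[CH2:3]1`. The step drawn here, read from left to right, is a 1,3-dipolar cycloaddition of an azimine to an alkene. Two bonds form, N4-C2 and N1-C3, and no drawn bond breaks outright. N4-N6 drops to a single bond, and C2-C3 drops to a single bond. The azimine is a chain of three nitrogens: N1, N6 and N4. N1, at one end, carries the formal negative charge and the methoxycarbonyl group. N6, in the middle, carries the formal positive charge and a methyl group, and it is double-bonded to N4. N4, at the far end, has no formal charge and carries a methyl group too. The alkene is methyl vinyl selenide. C2 and C3 are joined by the double bond; C2 carries one hydrogen and the selenium with its methyl group, and C3 is the methylene end with two hydrogens. The two ends of the nitrogen chain are the atoms that bond to the alkene: N4 to the selenium-bearing C2, N1 to the methylene end C3. At the transition state the reacting atoms form a ring of five atoms, and its shape is exo. The product holds a new saturated ring of five atoms, three neighbouring nitrogens and two carbons, and its formal charges are gone. N1 now bears C3, N4 now bears C2, and C2 is drawn as a stereocentre holding selenium, hydrogen, N4 and C3. On geometries from B3LYP-D3(BJ)/def2-SVP throughout: electronic energies in the gas phase, with barriers from the separated molecules. The barrier of this step: 4.7 kcal/mol at B3LYP-D3(BJ)/def2-SVP; 10.5 kcal/mol at B3LYP-D3(BJ)/def2-TZVP; the move, +5.8 kcal/mol. Eight of ten of the 154 steps of its class computed alike show a move between +4.5 kcal/mol and +7.8 kcal/mol, with a median of +6.4 kcal/mol: this step lies inside that span. In eight of ten or more of these steps the class's median, added to the barrier at B3LYP-D3(BJ)/def2-SVP, gave the barrier at B3LYP-D3(BJ)/def2-TZVP to within 1.9 kcal/mol: on a next step of the class computed alike allow for that much. This step's own sum, 11.1 kcal/mol, misses its barrier at B3LYP-D3(BJ)/def2-TZVP by 0.6 kcal/mol: within the allowance.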